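Which bonds between the labelled atoms have to be made and broken in `COC(=O)[C@:4]12[C@@](C)(CO)C[C@H:7]([CH:8]=[N:1]1)[N:6]=[N:2]2>>COC(=O)[C:4]1=[N:1][CH:8]=[CH:7]C[C@]1(C)CO.[N:6]#[N:2]`? As drawn, from left to right, this step is a retro-Diels-Alder loss of dinitrogen from the bicyclic adduct of an azine and an alkene. Two bonds break, C4-N2 and N6-C7. No bond forms between atoms that are apart in the reactant.

What is the reactant that holds these two bonds? It is a bicycle with C4 and C7 as its bridgeheads, and three bridges of two atoms each run between them. One bridge is N2 and N6, joined by a double bond, with N2 on C4 and N6 on C7. The second is N1 and C8, also joined by a double bond, with N1 on C4 and C8 on C7. The third is a saturated pair of carbons: a quaternary carbon on C4 and a methylene on C7.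

What sits at the reacting atoms? C4 carries a methyl ester group beside its bonds to N1, N2 and the quaternary carbon. C7 and C8 carry one hydrogen each. The quaternary carbon next to C4 bears a methyl group and a hydroxymethyl group.

What is new in the products? N2-N6 becomes the triple bond of dinitrogen. The other product is a single six-membered ring of C4, N1, C8, C7, the methylene and the quaternary carbon. In that ring C4-N1 rises to a double bond, on the carbon that bears the ester group. C7-C8 rises to a double bond as well. C8-N1 drops to a single bond.

Counted from the reactant at its lowest located minimum: electronic energies, gas phase, geometries from B3LYP-D3(BJ)/def2-SVP throughout. This step's barrier is 6.3 kcal/mol at B3LYP-D3(BJ)/def2-SVP and 4.9 kcal/mol at B3LYP-D3(BJ)/def2-TZVP: it moves by -1.4 kcal/mol. The 376 steps of its class computed alike show -1.3 kcal/mol in the median for that change, eight of ten between -1.5 kcal/mol and -1.1 kcal/mol: this step lies inside that span. To estimate the barrier at B3LYP-D3(BJ)/def2-TZVP of a next step computed alike, take its barrier at B3LYP-D3(BJ)/def2-SVP, add the median of the class and keep 0.2 kcal/mol as allowance; eight of ten or more of the counted steps lay inside. With nothing added this step's barriers at B3LYP-D3(BJ)/def2-SVP and at B3LYP-D3(BJ)/def2-TZVP lie 1.4 kcal/mol apart; once the median is added the distance is 0.1 kcal/mol (the sum: 5.0 kcal/mol): within the allowance. This step is itself among the 376 steps counted.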